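`CC(C)[N+:9]([B-:3](F)(F)[CH2:2][CH:4]=[CH2:6])=[CH2:5]`

We begin with a ring of six atoms: B3, C2, C4, C6, C5 and N9. On the board we have `CC(C)[N+:9]([B-:3](F)(F)[CH2:2][CH:4]=[CH2:6])=[CH2:5]>>CC(C)[N:9]([B:3](F)F)[CH2:5][CH2:6][CH:4]=[CH2:2]`. The step drawn here, read from left to right, is a transfer of the allyl group from boron to the imine carbon within the adduct of an allylborane with an imine, over a ring of six, giving an aminoborane.

Let us go around the reactant. B3 carries two fluorines, the allyl group through C2, and N9. N9 carries an isopropyl group and is double-bonded to the methylene end, C5. Boron is drawn with a formal minus charge and nitrogen with a formal plus; the product is drawn with no formal charges. Reading across the arrow, C6-C5 forms and C2-B3 breaks. C4-C2 rises to a double bond, while C6-C4 and N9-C5 each drop to a single bond.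

So we have questions for the saddle point. How long are the two bonds there? Has one come further than the other? What has become of the bonds around them, and of the link between B3 and N9? And what happens to the charges on C6 and C5?

The optimised structure has lengths of 2.13 Å for C6-C5 and 1.95 Å for C2-B3 at the transition state. The two ends of the path have C2-B3 measuring 1.63 Å at the reactant end of the path and C6-C5 measuring 1.54 Å at the product end of the path. The ring at the transition state is a boat.

The bond orders are of Wiberg's kind, in the IAO basis and the charges are IAO charges, at B3LYP-D3(BJ)/def2-SVP. How far has each bond come? C6-C5 has made 43% of its change in bond order at the transition state, and C2-B3 has made 43% of its change in bond order. C6-C5 and C2-B3 are about equally far along at the transition state, with a synchronicity of 0.99 at the transition state.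

Around the ring, the allyl part of the structure carries a bond order of 1.39 for C4-C2 at the transition state and a bond order of 1.45 for C6-C4. On the nitrogen side we read a bond order of 1.40 for N9-C5 and a bond order of 0.91 for B3-N9.

For the atoms of the new bond, we place -0.32 e on C6 at the reactant end of the path beside -0.33 e on C6 at the transition state. Likewise, we place -0.06 e on C5 at the reactant end of the path beside -0.11 e on C5 at the transition state.

Where between reactant and product does this structure lie? The saddle point is central, and the path runs in one stage.

How high is the climb? The setting, unless another is named: electronic energy, ωB97M-V/def2-TZVP//B3LYP-D3(BJ)/def2-SVP, the gas phase, with a barrier measured from the reactant at its lowest located minimum. The calculation finds a barrier of 16.8 kcal/mol above the reactant at its lowest located minimum, in electronic energy at ωB97M-V/def2-TZVP//B3LYP-D3(BJ)/def2-SVP in the gas phase.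

Where does the step end? In the calculation, it closes with a -25.1 kcal/mol reaction energy between the reactant and the product, each at its lowest located minimum, in electronic energy at ωB97M-V/def2-TZVP//B3LYP-D3(BJ)/def2-SVP in the gas phase.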